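`Fc1c(F)c(F)c(/[CH:3]=[S+:6]/[O-:5])c(F)c1F.CS[CH:2]=[CH2:8]`

Which groups sit on the reacting atoms? In one partner, C3 carries a pentafluorophenyl ring and one hydrogen and is joined to S6, which bears O5. In the other partner, C2 carries a methylthio group and C8 is a methylene end. The reaction as drawn is `Fc1c(F)c(F)c(/[CH:3]=[S+:6]/[O-:5])c(F)c1F.CS[CH:2]=[CH2:8]>>CS[C@H:2]1[O:5][S:6][C@H:3](c2c(F)c(F)c(F)c(F)c2F)[CH2:8]1`.

As drawn, from left to right, this step is a 1,3-dipolar cycloaddition of a sulfine (a thiocarbonyl oxide) to an alkene.

What must change? Two bonds form, C3-C8 and O5-C2. C3-S6 drops to a single bond, and C8-C2 drops to a single bond. The product as drawn holds a ring of five atoms.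

What should the climb cost? The forecaster reasoned that the pentafluorophenyl group would make C3 a good electrophile. It reasoned that the methylthio group would push electron density onto C8. The forecaster expected a distortion cost for bending the sulfine out of planarity and pyramidalizing the alkene carbons.

And the energy of the whole step? The forecaster reasoned that two new sigma bonds in place of two pi bonds should be favourable. It expected the lost conjugation to the aryl ring to count against the step. The forecaster thought that the product's oxygen-sulfur bond would not be especially strong. It concluded that the step should be clearly downhill.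

How high is the climb? What follows is electronic energy at ωB97M-V/def2-TZVP on geometries from B3LYP-D3(BJ)/def2-SVP in the gas phase wherever nothing else is named, with each barrier counted from the separated molecules. The calculation arrives at a barrier of 12.9 kcal/mol in electronic energy above the separated molecules at ωB97M-V/def2-TZVP//B3LYP-D3(BJ)/def2-SVP in the gas phase. The blind forecast of 13.5 kcal/mol for the barrier in electronic energy above the separated molecules at ωB97M-V/def2-TZVP//B3LYP-D3(BJ)/def2-SVP in the gas phase was 0.6 kcal/mol too high, which counts as a hit.

Where does the count start? The second starting point gives a barrier of 20.0 kcal/mol in electronic energy above the complex of the two partners at ωB97M-V/def2-TZVP//B3LYP-D3(BJ)/def2-SVP in the gas phase. Counted from the complex of the two partners the barrier in electronic energy at B3LYP-D3(BJ)/def2-SVP in the gas phase is 11.6 kcal/mol higher than counted from the separated molecules. Keep basis-set superposition in mind: with a double-zeta basis, partners that sit close use each other's basis functions, so the complex and the saddle point both come out a few kcal/mol too low relative to the separated molecules.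

What do other levels make of the same saddle point? On the geometries optimised at B3LYP-D3(BJ)/def2-SVP, the saddle point's and those of the minima on both sides, the barrier in electronic energy above the separated molecules in the gas phase comes to 2.4 kcal/mol at B3LYP-D3(BJ)/def2-SVP, 3.3 kcal/mol at B3LYP-D3(BJ)/6-31G(d), 10.0 kcal/mol at B3LYP-D3(BJ)/def2-TZVP, 6.2 kcal/mol at M06-2X/6-31G(d) and 12.9 kcal/mol at ωB97M-V/def2-TZVP. The shifts can be taken one at a time. In electronic energy in the gas phase, the change from B3LYP-D3(BJ)/def2-SVP to B3LYP-D3(BJ)/6-31G(d)//B3LYP-D3(BJ)/def2-SVP moves the barrier, counted from the separated molecules, by 0.9 kcal/mol, which counts as about the same. Next, in electronic energy in the gas phase, the change from B3LYP-D3(BJ)/def2-SVP to B3LYP-D3(BJ)/def2-TZVP//B3LYP-D3(BJ)/def2-SVP raises the barrier, counted from the separated molecules, by 7.6 kcal/mol. The third change is this: in electronic energy in the gas phase, the change from B3LYP-D3(BJ)/def2-SVP to M06-2X/6-31G(d)//B3LYP-D3(BJ)/def2-SVP raises the barrier, counted from the separated molecules, by 3.8 kcal/mol.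

A continuum around the molecules is the last thing to vary. Going from the gas phase to a conductor-like polarizable continuum model of acetonitrile at B3LYP-D3(BJ)/def2-SVP, in electronic energy, raises the barrier, counted from the separated molecules, by 2.3 kcal/mol. A second model of the same medium stands beside it: going from the gas phase to the SMD (solvation model based on density) continuum model of acetonitrile at B3LYP-D3(BJ)/def2-SVP, in electronic energy, raises the barrier, counted from the separated molecules, by 1.7 kcal/mol. Then comes another medium: going from the gas phase to a conductor-like polarizable continuum model of toluene at B3LYP-D3(BJ)/def2-SVP, in electronic energy, raises the barrier, counted from the separated molecules, by 1.3 kcal/mol.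

Where does the step lead? The path shows a -33.0 kcal/mol reaction energy in electronic energy between the minima at the two ends of the path at B3LYP-D3(BJ)/def2-SVP in the gas phase. The step ends with a -30.4 kcal/mol reaction energy in electronic energy between the minima at the two ends of the path at ωB97M-V/def2-TZVP//B3LYP-D3(BJ)/def2-SVP in the gas phase. The molecules show a -37.5 kcal/mol reaction energy in electronic energy between the separate, relaxed molecules of the two sides at ωB97M-V/def2-TZVP//B3LYP-D3(BJ)/def2-SVP in the gas phase. The blind forecast of -23.0 kcal/mol for the reaction energy in electronic energy between the separate, relaxed molecules of the two sides at ωB97M-V/def2-TZVP//B3LYP-D3(BJ)/def2-SVP in the gas phase was 14.5 kcal/mol too high.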